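The bonds to be made and broken are named by the atom labels of the reaction as drawn: `COc1cccc([N:9]=[N+:7]=[N-:1])c1.C[C:3]#[C:5]Br>>COc1cccc(-[n:9]2[n:7][n:1][c:3](C)[c:5]2Br)c1`. The step drawn here, read from left to right, is a 1,3-dipolar cycloaddition of an azide to an alkyne. Two bonds have to be made, N9-C5 and N1-C3, and the drawing shows none broken outright. The azide is a chain of three nitrogen atoms, N9, N7 and N1, with a formal positive charge on the middle atom N7 and a formal negative charge on the terminal atom N1. Its other end, N9, is attached to a benzene ring, and that ring carries a methoxy group in the position meta to the azide. The second molecule is an alkyne, with C3 and C5 joined by a triple bond; one end of that bond carries a methyl group and the other a bromine atom. At the saddle point the reacting atoms N9, N7, N1, C3 and C5 form a ring of five atoms. What is new in the product is a five-membered ring of three nitrogen atoms and two carbon atoms, closed by N9-C5 and N1-C3, with every atom drawn neutral. In this ring N9 bears the methoxyphenyl group, C3 the methyl group and C5 the bromine atom. Both barriers count from the separated molecules, at B3LYP-D3(BJ)/def2-SVP in the gas phase, with geometries and harmonic frequencies of that level; in this class two molecules meet at the saddle point. Zero-point energy is what a molecule's vibrations keep at absolute zero; a barrier takes in its change from starting point to saddle point. For this step the calculation gives 15.4 kcal/mol in electronic energy and 15.9 kcal/mol with zero-point energy: its correction is +0.5 kcal/mol. Over 177 counted steps of the class: a median correction of +0.7 kcal/mol, +0.5 kcal/mol to +0.9 kcal/mol for four in five; this step's correction lies at the lower end of that range. On a further step of the class add 0.7 kcal/mol to the electronic barrier and keep a margin of 0.2 kcal/mol: that held in at least four of five counted steps. Tried on this step: 15.4 kcal/mol and 0.7 kcal/mol add up to 16.1 kcal/mol; the calculation gives 15.9 kcal/mol: 0.2 kcal/mol off, inside the margin.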